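The question is how high the barrier of the step `N#CC[C:2](CC#N)=[S+:4][O-:6].c1coc(C[C:1]#[CH:5])n1>>N#CC[C:2]1(CC#N)[S:4][O:6][CH:5]=[C:1]1Cc1ncco1` stands, how long the two forming bonds are at the transition state, and where on the path that transition state lies.

The forecaster thought that the sulfine should act as the dipole through its two termini, C2 and O6. It reasoned that the terminal alkyne should be the dipolarophile. As drawn, from left to right, this step is a 1,3-dipolar cycloaddition of a sulfine (a thiocarbonyl oxide) to an alkyne. Partner A is `N#CC[C:2](CC#N)=[S+:4][O-:6]`, which bears C2, S4 and O6, and partner B is `[CH:5]#[C:1]Cc1ncco1`, which bears C1 and C5.

In partner A, C2 carries two cyanomethyl groups and a double bond to S4, and S4 carries O6, with a formal positive charge on sulfur and a formal negative charge on oxygen. In partner B, C1 carries the methylene group that leads to the oxazole ring, and C5 is the terminal carbon with its hydrogen. Two bonds form, C2-C1 and O6-C5, and they close a five-membered ring of C2, S4, O6, C5 and C1. In the drawn product C2-S4 has dropped to a single bond and C1-C5 has dropped to a double bond.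

The forecaster expected the internal carbon C1 to bind to C2 through its larger coefficient in the occupied orbital, a premise that is probably mistaken, since in such an alkyne the larger coefficient usually lies on the terminal carbon, C5. The two cyanomethyl groups on C2 should push the C2-C1 distance out somewhat at the transition state. The forecaster expected O6 to meet the small terminal carbon C5 with little hindrance. It expected a weaker interaction at that end. The forecaster reasoned that an alkyne should be a poorer partner than an alkene through the loss of its linearity. It thought that a sulfine should be no especially reactive dipole. It concluded that both points should show in the barrier from the complex of the two partners. The forecaster pictured both forming bonds as still long at the transition state. It pictured the double bonds as only partly rearranged, and it concluded that the saddle point should be central.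

Now to the calculation and the two forming bonds. The optimised saddle point has C2-C1 at 2.29 Å at the transition state, and the new bond settles at C2-C1 at 1.52 Å at the product end of the path. The blind forecast of 2.25 Å for C2-C1 at the transition state was 0.04 Å too short, which counts as a hit. At the oxygen end the computed structure has O6-C5 at 2.11 Å, with O6-C5 at 1.35 Å at the product end of the path to come. For this bond, the blind forecast of 2.38 Å for O6-C5 at the transition state was 0.27 Å too long.

On the question of how far the bonds have come, charges are IAO charges and bond orders are Wiberg bond orders in the IAO basis, at B3LYP-D3(BJ)/def2-SVP. The two forming bonds show a bond order of 0.32 for C2-C1 at the transition state and a bond order of 0.32 for O6-C5. Within the partners the saddle point shows a bond order of 1.31 for C2-S4, a bond order of 2.48 for C1-C5 and a bond order of 1.15 for S4-O6. Measured along the whole path, C2-C1 stands at 32% of its change in bond order, and O6-C5 stands at 29% of its change in bond order. On average the two forming bonds stand at 30% of their change in bond order. The path runs in one stage. As to the place of the saddle point on the path, the blind forecast that the transition state would be central does not hold: the saddle point is early.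

The frontier orbitals come next. Partner A brings the HOMO of partner A at -7.6 eV at B3LYP-D3(BJ)/def2-SVP and the LUMO of partner A at -3.0 eV at B3LYP-D3(BJ)/def2-SVP. Partner B brings the HOMO of partner B at -6.9 eV at B3LYP-D3(BJ)/def2-SVP and the LUMO of partner B at -0.3 eV at B3LYP-D3(BJ)/def2-SVP. Between the two pairs, the gap from the HOMO of partner B to the LUMO of partner A at B3LYP-D3(BJ)/def2-SVP, 3.9 eV, is smaller than the gap from the HOMO of partner A to the LUMO of partner B at B3LYP-D3(BJ)/def2-SVP, 7.3 eV. Across the partners, partner A has taken up 0.07 e of charge at the transition state, and partner B has given up 0.07 e of charge at the transition state. At the oxygen terminus the path runs from O6 with a charge of -0.80 e at the reactant end of the path to O6 with a charge of -0.68 e at the transition state. At the terminal alkyne carbon it runs from C5 with a charge of -0.21 e at the reactant end of the path to C5 with a charge of -0.12 e at the transition state.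

Energies remain. Barriers are counted from the complex of the two partners; unless something else is named they are given in electronic energy, in the gas phase, at ωB97M-V/def2-TZVP//B3LYP-D3(BJ)/def2-SVP. Over the whole step the calculation has a reaction energy of -45.5 kcal/mol in electronic energy between the minima at the two ends of the path at ωB97M-V/def2-TZVP//B3LYP-D3(BJ)/def2-SVP in the gas phase. Reaching the saddle point means bending both partners, and the electronic distortion energy of partner A at B3LYP-D3(BJ)/def2-SVP in the gas phase, 17.2 kcal/mol, is larger than that of partner B, 12.1 kcal/mol.

The height of the climb from the complex is the remaining question. Keeping the structures of the saddle point and of the minima on both sides as B3LYP-D3(BJ)/def2-SVP gave them, the barrier in electronic energy above the complex of the two partners in the gas phase is 23.0 kcal/mol at B3LYP-D3(BJ)/def2-SVP, 22.2 kcal/mol at B3LYP-D3(BJ)/6-31G(d), 27.0 kcal/mol at M06-2X/6-311+G(d,p), 27.0 kcal/mol at ωB97X-D/def2-SVP and 30.7 kcal/mol at ωB97M-V/def2-TZVP. The blind forecast of 21.0 kcal/mol for the barrier in electronic energy above the complex of the two partners at ωB97M-V/def2-TZVP//B3LYP-D3(BJ)/def2-SVP in the gas phase was 9.7 kcal/mol too low.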